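Which groups sit on or next to the reacting atoms? The step is drawn as `CC[C@@H]1[C@@H](C(=O)OC)[C@H:9]2[N:6]=[N:8][C@@H:7]1[CH:4]=[N:5]2>>CC[C@@H]1[C@@H](C(=O)OC)[CH:9]=[N:5][CH:4]=[CH:7]1.[N:8]#[N:6]`. As drawn, from left to right, this step is a retro-Diels-Alder loss of dinitrogen from the bicyclic adduct of an azine and an alkene.

What does each reacting carbon carry? C9 bears one hydrogen and is bonded to N6, to N5 and to the ring carbon that holds the methyl ester group. C7 bears one hydrogen and is bonded to N8, to C4 and to the ring carbon that holds the ethyl group.

How is the reactant built? C9 and C7 are its bridgeheads, linked by three bridges of two atoms each: N6 and N8 joined by a double bond, C4 and N5 joined by a double bond, and the two carbons with the ester and the ethyl group.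

Which bonds are lost? C7-N8 breaks and N6-C9 breaks. N8-N6 rises to a triple bond, giving `N#N`.

What is new in the ring that stays? N5-C4 drops to a single bond, C9-N5 rises to a double bond and C7-C4 rises to a double bond. The product `CC[C@H]1[CH:7]=[CH:4][N:5]=[CH:9][C@@H]1C(=O)OC` is a six-membered ring whose one nitrogen is N5.

The geometries come from B3LYP-D3(BJ)/def2-SVP; the barriers, electronic energies in the gas phase, count from the reactant at its lowest located minimum. From B3LYP/def2-SVP to B3LYP-D3(BJ)/def2-SVP this step's barrier goes from 7.5 kcal/mol to 7.7 kcal/mol: by +0.2 kcal/mol. In its class, 376 steps computed alike, the same change comes to +0.3 kcal/mol in the median and to between +0.1 kcal/mol and +0.6 kcal/mol in eight of ten: this step lies inside that span. A small median move, +0.3 kcal/mol: the allowance is what to mind; the barrier at B3LYP-D3(BJ)/def2-SVP of a next step computed alike is estimated by its barrier at B3LYP/def2-SVP with the class's median added, give or take 0.3 kcal/mol: eight of ten or more of the counted steps lay inside. Left as it stands, this step's 7.5 kcal/mol at B3LYP/def2-SVP lies 0.2 kcal/mol from its barrier at B3LYP-D3(BJ)/def2-SVP; with the median added the sum reads 7.8 kcal/mol and misses by 0.1 kcal/mol: within the allowance. None of the 376 steps counted is this step.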